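`CC(C)(C)[C:2]1=[CH:1][CH2:8][CH2:5]1>>CC(C)(C)[C:2]([CH:1]=[CH2:8])=[CH2:5]`

`FC(F)(F)[C:2]1=[CH:1][CH2:8][CH2:5]1>>FC(F)(F)[C:2]([CH:1]=[CH2:8])=[CH2:5]`

Each of the two reactions drawn here, read from left to right, is an electrocyclic ring opening of a cyclobutene.

One group is all that separates these two drawings: the tert-butyl member has a tert-butyl group on C2, and the trifluoromethyl member has a trifluoromethyl group on that same carbon. Each starting material is a four-membered carbon ring, running C1, C2, C5, C8, with a double bond between C1 and C2. C1 carries one hydrogen; C5 and C8 are methylene carbons. In both members C8-C5 breaks and the ring opens, with no new link between atoms that were apart. C8-C1 rises to a double bond, C2-C5 rises to a double bond, and C1-C2 drops to a single bond. The varied group sits directly on C2, an atom of the drawn double bond that is also bonded to C5, one end of the breaking bond. The products are open-chain dienes, with methylene ends at C5 and C8 and the group still on C2.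

The numbers compared are electronic energies in the gas phase; the two barriers have the same kind of zero: the reactant at its lowest located minimum; at 1.0 kcal/mol or less a gap counts as too close to call; no structure is optimised anew for either level: the geometries are those of B3LYP-D3(BJ)/def2-SVP.

For the tert-butyl member the barrier at B3LYP-D3(BJ)/def2-SVP is 36.9 kcal/mol, for the trifluoromethyl member it is 35.7 kcal/mol: the trifluoromethyl member has the lower barrier, by 1.2 kcal/mol.

The barriers at B3LYP-D3(BJ)/def2-TZVP are 34.7 kcal/mol for the tert-butyl member and 33.7 kcal/mol for the trifluoromethyl member; with 1.0 kcal/mol between the two, the barriers are too close to call.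

Between B3LYP-D3(BJ)/def2-SVP and B3LYP-D3(BJ)/def2-TZVP the two barriers move by -2.2 kcal/mol (the tert-butyl member) and -2.0 kcal/mol (the trifluoromethyl member); with its sign, as the trifluoromethyl member's barrier less the tert-butyl member's, the gap reads -1.2 kcal/mol and then -1.0 kcal/mol: a move of 0.2 kcal/mol.

Among 177 counted pairs that 120 reactions of the class form, a single barrier moves by a median of 2.2 kcal/mol, the gap of a pair by a median of 0.1 kcal/mol, signs left aside; eight of ten gaps stay within 0.4 kcal/mol; the order that is called at B3LYP-D3(BJ)/def2-SVP, in 110 pairs, stands at B3LYP-D3(BJ)/def2-TZVP in 98, is turned round in none and is too close to call in 12; this pair is among those counted.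

For a further pair of this class, the gap at B3LYP-D3(BJ)/def2-SVP carries over to B3LYP-D3(BJ)/def2-TZVP as it is, within 0.4 kcal/mol in eight cases of ten; against a gap's 0.1 kcal/mol, a barrier's own median move is 2.2 kcal/mol: twice as much or more; what is counted is what the change of level does to a pair's gap, not the error of either level.

With 0.2 kcal/mol, the move of this pair's gap lies within the allowance of 0.4 kcal/mol; the trifluoromethyl member has the lower barrier at B3LYP-D3(BJ)/def2-SVP; at B3LYP-D3(BJ)/def2-TZVP the two are too close to call.

How often such an estimate holds was counted on some computed cases of the class; for further cases it may hold less often.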